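`Br[C:4]#[N+:3][O-:6].C[C:9]1=[CH:1]CCC1=O`

What does exchanging the methyl group on C9 of `C[C:9]1=[CH:1]CCC1=O` for the methoxy group of `COC1=CCCC1=O` do to the addition of `[O-:6][N+:3]#[C:4]Br` across the ring double bond?

Both partners carry a ring of five atoms, and C9 and C1 are the two ends of its double bond. The varied group sits directly on C9, an atom that takes on a new bond. The ketone carbon of the ring is joined to C9 as well, while C1 carries a hydrogen. In the dipole, C4 bears bromine and N3 links it to O6. Two bonds form, C4-C9 and O6-C1, while C9-C1 drops to a single bond and C4-N3 drops from a triple to a double bond. The reacting atoms make up a ring of five atoms in `CO[C@]12C(=O)CC[C@H]1ON=C2Br` and `C[C@@]12C(=O)CC[C@@H]1ON=C2Br` alike.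

From these structures the forecaster expected the methoxy group to push electron density into the double bond. The forecaster reasoned that this partner, with methoxy and carbonyl at work on one double bond, would be the more polarised and would interact with the dipole through stronger frontier orbitals. The forecaster thought that some conjugation would be lost as C9 pyramidalized. The forecaster judged that the orbital argument would outweigh this loss; it expected the methoxy member to have the lower barrier and put a figure on the gap.

For the energies, energies are given in electronic energy at ωB97M-V/def2-TZVP//B3LYP-D3(BJ)/def2-SVP in the gas phase, unless something else is named, and a barrier is counted from the separated molecules. The blind forecast that the methoxy member would have the lower barrier does not hold: the barrier in electronic energy above the separated molecules at ωB97M-V/def2-TZVP//B3LYP-D3(BJ)/def2-SVP in the gas phase for the methyl member, 9.9 kcal/mol, is lower than that for the methoxy member, 12.0 kcal/mol. The size of the gap: the blind forecast of 1.5 kcal/mol for the gap by which the methoxy member would lie below the other, both barriers taken in electronic energy above the separated molecules at ωB97M-V/def2-TZVP//B3LYP-D3(BJ)/def2-SVP in the gas phase, came out 3.6 kcal/mol too large. In the calculation, the barrier in electronic energy above the separated molecules at ωB97M-V/def2-TZVP//B3LYP-D3(BJ)/def2-SVP in the gas phase of the methoxy member lies 2.1 kcal/mol above that of the methyl member. Alongside this, the barrier in electronic energy above the separated molecules at B3LYP-D3(BJ)/def2-SVP in the gas phase for the methoxy member, 7.0 kcal/mol, is higher than that for the methyl member, 5.0 kcal/mol.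

Now the two transition states, with the new bonds taken one at a time. Bond orders are Wiberg bond orders in the IAO basis and charges are IAO charges, at B3LYP-D3(BJ)/def2-SVP. The bond to ask about next is C4-C9, which closes on the atom with the varied group. The methoxy member shows a C4-C9 distance of 2.24 Å at the transition state of the methoxy member; the methyl member shows a C4-C9 distance of 2.27 Å at the transition state of the methyl member. At the far end of the double bond, O6-C1 at the transition state of the methoxy member, 2.24 Å, is shorter than that bond at the transition state of the methyl member, 2.28 Å. Along the path, the transition state is early in both members. Where the step ends, the reaction energy in electronic energy between the separate, relaxed molecules of the two sides at ωB97M-V/def2-TZVP//B3LYP-D3(BJ)/def2-SVP in the gas phase for the methoxy member, -48.3 kcal/mol, is higher than that for the methyl member, -52.5 kcal/mol.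

The charges come next. The two members are about the same in the charge on C4 and the charge on O6, all at the transition state. On the atom that carries the varied group, the charge on C9 at the transition state of the methyl member, -0.05 e, is more negative than that at the transition state of the methoxy member, 0.13 e. At the neighbouring ring carbon, the charge on C1 at the transition state of the methyl member, -0.07 e, is more positive than that at the transition state of the methoxy member, -0.12 e.

How does the charge on C1 at the transition state go with the barrier in this pair?

In this pair the lower barrier in electronic energy above the separated molecules at ωB97M-V/def2-TZVP//B3LYP-D3(BJ)/def2-SVP in the gas phase goes with the less negative charge on C1 at the transition state.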